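Which bonds have to be made and broken to get across `COc1cccc([N+:1](=[CH2:2])[CH-:5]/[CH:9]=[CH:8]/C)c1>>COc1cccc([N:1]2[CH2:2][C@H:8](C)[CH:9]=[CH:5]2)c1`, and what sits at the atoms involved?

One new bond has to be made, C2-C8, and no atom leaves its partner. As drawn, from left to right, this step is a 1,5-electrocyclisation of a C-vinyl azomethine ylide.

Start on the left side. The reactant is an open chain built around a nitrogen with a formal plus charge. N1 is double-bonded to C2, a methylene end. C5 is singly bonded to N1 and carries the formal minus charge and one hydrogen. The chain runs on from C5 to C9, and C9 is double-bonded to C8, with the double bond drawn trans. C8 carries a methyl group and one hydrogen. N1 also bears an aryl ring with a methoxy group meta to the nitrogen.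

The right side carries no formal charges. It is a five-membered ring of one nitrogen and four carbons. Starting from N1, the ring reads C2, C8, C9, C5 and back to N1. N1-C2 drops to a single bond, C9-C8 drops to a single bond, and C5-C9 rises to a double bond. C8 now has bonds to C2, C9, the methyl group and a hydrogen, and it is a stereocentre drawn with one defined configuration.

The energies are electronic, in the gas phase; a reaction energy is the difference between the reactant and the product, each at its lowest located minimum; the geometries come from B3LYP-D3(BJ)/def2-SVP and stay the same at both levels. The reaction energy of this step is -41.5 kcal/mol at B3LYP-D3(BJ)/def2-SVP, -39.0 kcal/mol at B3LYP-D3(BJ)/def2-TZVP: the reaction energy shifts by +2.5 kcal/mol. Among the 169 steps counted for this class, the shift has its median at +2.8 kcal/mol; +2.3 kcal/mol to +3.8 kcal/mol holds eight of ten; among those counted, this step lies inside that span. With a further step of this class in hand, the reaction energy at B3LYP-D3(BJ)/def2-TZVP is estimated as the one at B3LYP-D3(BJ)/def2-SVP plus 2.8 kcal/mol, give or take 1.0 kcal/mol, as far as that span reaches from the median; such a margin covers the move from one level to the other and says nothing of the error left at the second. For this step the rule yields -41.5 kcal/mol plus 2.8 kcal/mol, that is -38.7 kcal/mol, where B3LYP-D3(BJ)/def2-TZVP gives -39.0 kcal/mol, a gap of 0.3 kcal/mol, inside the margin; taken over unchanged, the value at B3LYP-D3(BJ)/def2-SVP would lie 2.5 kcal/mol from the one at B3LYP-D3(BJ)/def2-TZVP.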